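Start with what hangs on the atoms that react in `CC(C)[N:4]=[N+:5]=[N-:6].C1COC([C:7]#[N:1])O1>>CC(C)[n:4]1[n:5][n:6][n:1][c:7]1C1OCCO1`. On the azide, N4 carries an isopropyl group, joined through a carbon that bears two methyl groups and one hydrogen. N4 is bonded to N5, and N5 to N6, which is the end of that chain. As drawn, N5 has the formal plus charge and N6 the formal minus charge, and N6 carries no other group. On the other partner, C7 is the cyano carbon, and its neighbour is a ring carbon that sits between two oxygens. That ring has five atoms: two oxygens and three carbons. N1 is the cyano nitrogen, and it also carries no other group.

Now compare the two sides of the drawing. The two partners end up in one new ring made of N4, N5, N6, N1 and C7, with the isopropyl group still on N4 and the oxygen ring still on C7. Two bonds form, N4-C7 and N6-N1, and no atom is drawn as leaving. C7 and N1 stay joined to each other, and so do N4 and N5, and N5 and N6. The formal charges on N5 and N6 are gone from the drawing of the product.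

As drawn, from left to right, this step is a 1,3-dipolar cycloaddition of an organic azide to a cyano group.

For anyone planning this step, what stays open is the height of the top and its place on the way. Before the path itself, the ground rules. Unless something else is named, barriers are counted from the complex of the two partners and given in electronic energy, in the gas phase, at B3LYP-D3(BJ)/def2-SVP. The bond orders are of Wiberg's kind, in the IAO basis and the charges are IAO charges.

The pairs to watch are N4 with C7 and N6 with N1. 2% of the way along the stretch of the path in which the bonds change, the electronic energy at B3LYP-D3(BJ)/def2-SVP in the gas phase lies 11.7 kcal/mol above the complex of the two partners; N4-C7 measures 2.31 Å (bond order 0.10), N6-N1 measures 2.60 Å (0.05).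

Where does the transition state lie? The transition state is reached at 41% of the stretch of the path in which the bonds change.

How high is the barrier? In the calculation the step has a barrier of 22.3 kcal/mol at B3LYP-D3(BJ)/def2-SVP in the gas phase, in electronic energy, above the complex of the two partners. The companion figure is a barrier of 26.3 kcal/mol at ωB97M-V/def2-TZVP//B3LYP-D3(BJ)/def2-SVP in the gas phase, in electronic energy, above the complex of the two partners.

How far have the forming bonds come at that top? The two forming bonds have made 29% of their change in bond order at the transition state, on average: by that measure (under 40% early, over 60% late) it is early; where it lies on the way, in per cent of the stretch, is another measure.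

On the descent, look again at N4 with C7 and N6 with N1. 50% of the way along the stretch of the path in which the bonds change, the electronic energy at B3LYP-D3(BJ)/def2-SVP in the gas phase lies 21.0 kcal/mol above the complex of the two partners; N4-C7 measures 1.78 Å (bond order 0.58), N6-N1 measures 2.10 Å (0.44). The point at 50% of that stretch is not the path's end: its energy stands 50.0 kcal/mol above the minimum at the product end of the path. The calculation gives a reaction energy of -29.0 kcal/mol at B3LYP-D3(BJ)/def2-SVP in the gas phase, in electronic energy, between the minima at the two ends of the path.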